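Here is the problem as it is set. We take the step `COC[CH2:1][NH:6][CH:2]=[O:4]>>[H]/[N:6]=[CH:2]/[O:4][CH2:1]COC`, in which the reactant `COCCNC=O` gives the single product `[H]/N=C/OCCOC`. How high is the barrier, and what is the reaction energy?

The data set of Grambow, Pattanaik and Green reports no path followed down from this saddle point; it checked that the motion of the imaginary mode fits the bonds that change. The saddle point and the energies at ωB97X-D3/def2-TZVP are the set's: electronic energies in the gas phase, each side as the set optimised it. Ours, at B3LYP-D3(BJ)/def2-SVP on the set's geometries, are the bond orders (Wiberg, IAO basis), the IAO charges and any energy named at that level.

We begin with the drawn structures. In the reactant C1 is the methylene carbon bonded to N6, and N6 is bonded to the formyl carbon C2, which carries O4 through a double bond. In the product C1 is bonded to O4. C1-O4 forms. C1-N6 breaks. N6-C2 rises to a double bond, and C2-O4 drops to a single bond. The reacting atoms C1, N6, C2 and O4 make a ring of four atoms at the transition state, with C1 bridging the two heteroatoms.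

What would one expect from this? The forecaster reasoned that an alkyl shift inside so small a ring is strongly disfavoured, whether the migrating carbon keeps its configuration or inverts. It reasoned that the bridging carbon would sit between both partners with long, weak partial bonds, and that the stabilisation of the amide unit would largely be sacrificed. The barrier was therefore expected to be very high. The forecaster judged the product to be the less stable side, so the forming bond should be a little shorter than the breaking one.

Now the geometry of the bridge. The calculation gives lengths of 2.10 Å for C1-O4 and 2.15 Å for C1-N6 at the transition state. On the forming bond: the forecast of 1.98 Å for C1-O4 was 0.12 Å too short, which counts as a hit. On the breaking bond: the forecast of 2.05 Å for C1-N6 was 0.10 Å too short, which counts as a hit. For the weakness of these contacts the calculation gives a C1-O4 bond order of 0.38 and a C1-N6 bond order of 0.39.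

Next the height. The calculation gives a barrier of 77.5 kcal/mol above the reactant. On that height: the blind forecast of 62.0 kcal/mol for the barrier was 15.5 kcal/mol too low. The calculation then gives a reaction energy of 19.6 kcal/mol. The way back shows a reverse barrier of 58.0 kcal/mol above the product.

In short: a barrier of 77.5 kcal/mol above the reactant at ωB97X-D3/def2-TZVP; a reaction energy of 19.6 kcal/mol at ωB97X-D3/def2-TZVP.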